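`CCC(=O)C[N+:3]([B-:5](F)(F)[CH2:8][CH:7]=[CH2:4])=[CH2:6]`

The two structures differ in one group: the carbonyl carbon on the side chain of N3 carries an ethyl group in the propanoyl member and an ethoxy group in the ethoxycarbonyl member. The propanoyl member runs `CCC(=O)C[N+:3]([B-:5](F)(F)[CH2:8][CH:7]=[CH2:4])=[CH2:6]>>CCC(=O)C[N:3]([B:5](F)F)[CH2:6][CH2:4][CH:7]=[CH2:8]`, and the ethoxycarbonyl member runs `CCOC(=O)C[N+:3]([B-:5](F)(F)[CH2:8][CH:7]=[CH2:4])=[CH2:6]>>CCOC(=O)C[N:3]([B:5](F)F)[CH2:6][CH2:4][CH:7]=[CH2:8]`.

Read the drawing atom by atom. C4-C6 forms and C8-B5 breaks. C7-C8 rises to a double bond, C4-C7 drops to a single bond, and N3-C6 drops to a single bond. The formal charges on N3 and B5 are gone in the product.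

Where does the changed group stand relative to all this? It sits on no reacting atom and next to none: it hangs on a methylene carbon, and that carbon is bonded to N3. What, then, has to be known? Does a change at that distance reach the barrier at all? Does it reach the new bond at C6, or the bond to boron that is breaking? Does it reach the energy at the end of the step?

The barrier is the thing to ask about at the outset, and it needs a convention: unless something else is named, an energy here is an electronic energy at ωB97M-V/def2-TZVP on geometries from B3LYP-D3(BJ)/def2-SVP in the gas phase and a barrier is counted from the reactant at its lowest located minimum. In the calculation, going from the propanoyl member to the ethoxycarbonyl member lowers the barrier in electronic energy above the reactant at its lowest located minimum at ωB97M-V/def2-TZVP//B3LYP-D3(BJ)/def2-SVP in the gas phase by 1.9 kcal/mol, from 15.8 kcal/mol to 13.9 kcal/mol.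

That number names no bond. What does each saddle point look like? The reacting atoms form a ring of six atoms, a boat in the propanoyl member and a boat in the ethoxycarbonyl member. C6 and B5 are both bonded to N3, the atom that carries the methylene carbon. Bond orders are needed now, and bond orders are Wiberg bond orders in the IAO basis, at B3LYP-D3(BJ)/def2-SVP. How long is C4-C6 in each member at the saddle point, and how far has it come? Then C8-B5, with the same two questions. And how evenly do the two bonds change? The two members are about the same in the C4-C6 distance, the C8-B5 distance, the mean share of their change in bond order that the two forming and breaking bonds have made and the synchronicity, all at the transition state.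

Where does each member end? The reaction energy in electronic energy between the reactant and the product, each at its lowest located minimum at ωB97M-V/def2-TZVP//B3LYP-D3(BJ)/def2-SVP in the gas phase for the ethoxycarbonyl member, -28.4 kcal/mol, is lower than that for the propanoyl member, -26.1 kcal/mol.

One doubt remains: what barriers come out of the method that made the geometries? The barrier in electronic energy above the reactant at its lowest located minimum at B3LYP-D3(BJ)/def2-SVP in the gas phase for the ethoxycarbonyl member, 10.4 kcal/mol, is lower than that for the propanoyl member, 11.6 kcal/mol.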